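`c1ccc(-[c:7]2[n:10][cH:2][cH:5][n:3][n:8]2)cc1.CS[CH:4]=[CH2:1]>>CS[C@@H:4]1[C@:7]2(c3ccccc3)[N:10]=[CH:2][C@@H:5]([N:3]=[N:8]2)[CH2:1]1`

`C[c:7]1[n:10][cH:2][cH:5][n:3][n:8]1.CS[CH:4]=[CH2:1]>>CS[C@@H:4]1[C@:7]2(C)[N:10]=[CH:2][C@@H:5]([N:3]=[N:8]2)[CH2:1]1`

Taken from left to right as drawn, each of the two reactions is a Diels-Alder reaction of an azine with an alkene or allene.

Both reactions have the same alkene on the left-hand side, `[CH2:1]=[CH:4]SC`, whose C4 carries a methylsulfanyl group and whose C1 is a methylene end. Its partner there is a six-membered ring of three carbon and three nitrogen atoms, read round as C7, N10, C2, C5, N3, N8. The right-hand side of each reaction is one bicyclic molecule: C7 and C5 are its bridgeheads, and three two-atom bridges join them, N10-C2, N8-N3 and C4-C1. This molecule has two bonds that the left-hand side lacks: C7-C4 forms, linking the ring to the sulfur-bearing carbon, and C5-C1 forms, linking the ring to the methylene end. No link between two atoms is gone; what is lost is multiple-bond character. C4-C1 drops to a single bond, and C7-N8, C7-N10, N3-C5 and C2-C5 each drop to a single bond. N8-N3 rises to a double bond, and N10-C2 rises to a double bond. The one group that is changed stands on C7: a phenyl ring in the phenyl member, a methyl group in the methyl member. On either side it sits directly on an atom whose bonds change. On the left-hand side C7 is a ring atom bonded to N8 and N10; on the right-hand side it is a bridgehead bonded to N8, N10 and C4 in addition to the group.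

Right-hand side less left-hand side, taken between the separate, relaxed molecules of the two sides: that is either member's reaction energy; structures are not part of the comparison: reactants and products are the gas-phase ones in both media; the reaction energies compared are electronic ones, from the single level B3LYP-D3(BJ)/def2-SVP; which member has the lower, that is the more negative, reaction energy is said only for differences above 1.0 kcal/mol. The phenyl member's reaction energy in the gas phase amounts to -10.8 kcal/mol, the methyl member's to -12.6 kcal/mol: a difference of 1.8 kcal/mol, and the methyl member lies lower. In a conductor-like polarizable continuum model of acetonitrile, -10.2 kcal/mol is computed as the reaction energy of the phenyl member, -11.0 kcal/mol as that of the methyl member: a difference of 0.8 kcal/mol, too close to call. On paper, the methyl member's reaction forwards and the phenyl member's backwards add up to an exchange, whose energy is the methyl member's reaction energy less the phenyl member's. Between the gas phase and the conductor-like model of acetonitrile the shifts in reaction energy are +0.6 kcal/mol for the phenyl member, +1.6 kcal/mol for the methyl member; with its sign, the difference is -1.8 kcal/mol before and -0.8 kcal/mol after the change, 1.0 kcal/mol apart. Within the class (319 counted pairs from 277 reactions), a pair's difference changes by a median of 0.7 kcal/mol, against 1.5 kcal/mol for a reaction energy alone, both as sizes; in eight pairs out of ten the change is 1.3 kcal/mol or less; of 233 pairs with a lower member in the gas phase, that member is still the lower in the conductor-like model of acetonitrile in 207, the other one in none, and the call is too close in 26; this pair was itself counted for the class. Given a further pair from this class, carry the difference in the gas phase over unchanged; eight times out of ten the difference in the conductor-like model of acetonitrile lies within 1.3 kcal/mol of that; the lower member stays the lower in 207 of 233 pairs that can be ranked; single reaction energies are shifted at least twice as much, 1.5 kcal/mol against 0.7 kcal/mol in the median; the accuracy of the continuum model is not what these counts test. Held against that rule, this pair's difference changes by 1.0 kcal/mol, within the rule's 1.3 kcal/mol; the ranking that can be given in the gas phase, with the methyl member lower, is too close to call in the conductor-like model of acetonitrile.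

How often such an estimate holds was counted on some computed cases of the class; for further cases it may hold less often.

With the geometries unchanged, a better level, ωB97M-V/def2-TZVP, gives gas-phase reaction energies of -16.1 kcal/mol for the phenyl member and -15.5 kcal/mol for the methyl member. By those values the two reaction energies are too close to rank. In acetonitrile, by the same solvent shifts as above, they become -15.5 kcal/mol for the phenyl member and -13.9 kcal/mol for the methyl member, so there the phenyl member has the lower reaction energy.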